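The step is drawn as `C=C/[CH:9]=[N+:4](/C)[O-:8].c1coc([C:1]#[CH:6])n1>>C=C[C@H:9]1[N:4](C)[O:8][CH:6]=[C:1]1c1ncco1`. In the first molecule, C9 carries a vinyl group and one hydrogen and is double-bonded to N4. N4 bears a methyl group and a formal positive charge, and O8, attached to N4, bears a formal negative charge. In the second molecule, C1 and C6 are joined by a triple bond. C1 carries an oxazole ring, attached through the ring carbon that lies between the ring oxygen and the ring nitrogen, while C6 carries one hydrogen.

The step drawn here, read from left to right, is a 1,3-dipolar cycloaddition of a nitrone to an alkyne.

The new bonds are C9-C1 and O8-C6, so two bonds form and a ring closes through C9, N4, O8, C6 and C1. In the same step C9-N4 drops to a single bond, and C1-C6 goes from triple to double as drawn. This single saddle point can be assigned more than one barrier. What height does the standard convention give? How far does that number move when the level changes on the same geometries, and how far when a continuum medium replaces the gas phase?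

To fix the convention: here the level is ωB97M-V/def2-TZVP//B3LYP-D3(BJ)/def2-SVP in the gas phase, energies are told in electronic energy and a barrier is measured from the separated molecules, save where something else is named. For this saddle point the calculation gives an 8.7 kcal/mol barrier at ωB97M-V/def2-TZVP//B3LYP-D3(BJ)/def2-SVP in the gas phase, in electronic energy, above the separated molecules.

The comparison across levels comes next. Level after level on the same structures (the saddle point and the minima on both sides, from B3LYP-D3(BJ)/def2-SVP), the barrier in electronic energy above the separated molecules in the gas phase reads 5.0 kcal/mol at B3LYP-D3(BJ)/def2-SVP, 12.9 kcal/mol at B3LYP/6-31G(d), 7.9 kcal/mol at PBE0-D3(BJ)/def2-TZVP, 12.1 kcal/mol at ωB97X-D/def2-TZVP and 8.7 kcal/mol at ωB97M-V/def2-TZVP. Three of these values can be set directly beside the level that supplied the geometries. Set against B3LYP-D3(BJ)/def2-SVP, B3LYP/6-31G(d)//B3LYP-D3(BJ)/def2-SVP raises the barrier, counted from the separated molecules, by 7.9 kcal/mol; both barriers are in electronic energy in the gas phase. Likewise, set against B3LYP-D3(BJ)/def2-SVP, PBE0-D3(BJ)/def2-TZVP//B3LYP-D3(BJ)/def2-SVP raises the barrier, counted from the separated molecules, by 2.9 kcal/mol; both barriers are in electronic energy in the gas phase. For the third, set against B3LYP-D3(BJ)/def2-SVP, ωB97X-D/def2-TZVP//B3LYP-D3(BJ)/def2-SVP raises the barrier, counted from the separated molecules, by 7.1 kcal/mol; both barriers are in electronic energy in the gas phase.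

The remaining variable is the medium, which appears here in four continuum settings. Going from the gas phase to a conductor-like polarizable continuum model of acetonitrile at B3LYP-D3(BJ)/def2-SVP, in electronic energy, raises the barrier, counted from the separated molecules, by 5.0 kcal/mol. Next, going from the gas phase to the SMD (solvation model based on density) continuum model of acetonitrile at B3LYP-D3(BJ)/def2-SVP, in electronic energy, raises the barrier, counted from the separated molecules, by 4.1 kcal/mol. Then, going from the gas phase to a conductor-like polarizable continuum model of toluene at B3LYP-D3(BJ)/def2-SVP, in electronic energy, raises the barrier, counted from the separated molecules, by 2.7 kcal/mol. Finally, going from the gas phase to the SMD (solvation model based on density) continuum model of toluene at B3LYP-D3(BJ)/def2-SVP, in electronic energy, raises the barrier, counted from the separated molecules, by 2.2 kcal/mol.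

Where does the step lead? It leads to `C=C[C@@H:9]1[C:1](c2ncco2)=[CH:6][O:8][N:4]1C`, whose new ring holds N4 with its methyl group, C9 with its vinyl group, and C1 with its oxazole ring, and keeps a double bond between C1 and C6.

The step has a -44.0 kcal/mol reaction energy at ωB97M-V/def2-TZVP//B3LYP-D3(BJ)/def2-SVP in the gas phase, in electronic energy, between the minima at the two ends of the path. The calculation also finds a -39.3 kcal/mol reaction energy at B3LYP-D3(BJ)/def2-SVP in the gas phase, in electronic energy, between the minima at the two ends of the path.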